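`C/[CH:3]=[O+:4]/[BH3-:5]`

You have one bond to make and one to break in this step, H5-C3 to make and B5-H5 to break: `C/[CH:3]=[O+:4]/[BH3-:5]>>C[CH2:3][O:4][BH2:5]`. The step drawn here, read from left to right, is a hydride shift from boron to carbon in the Lewis adduct of a borane and a carbonyl compound.

What do you have on the left? There stands `[BH3-:5]/[O+:4]=[CH:3]/C`: one molecule, neutral overall, with a formal plus charge on O4 and a formal minus charge on B5. What does C3 carry? A methyl group, one hydrogen of its own, and a double bond to O4. And O4? Besides that double bond it has a single bond to B5, and that is all it bears. Now go to the boron. B5 carries three hydrogens, and H5 is one of the three; the other two stay on B5 through the whole step. Which atoms does the migrating hydrogen connect? Trace the chain as drawn: H5 is bonded to B5, B5 to O4, and O4 to C3. You can see that the atom giving up H5 and the atom receiving it are both attached to O4. The methyl group stands on C3 on both sides of the arrow, and neither side has a ring. What else has to change? A hydrogen arriving at C3 comes with a change at the double bond: C3-O4 drops to a single bond.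

What is new in the product, `[BH2:5][O:4][CH2:3]C`? The bond H5-C3 is new, and with it C3 bears two hydrogens and the methyl group, while B5 bears two hydrogens and O4, and the formal charges are gone.

Barriers from the reactant at its lowest located minimum, in electronic energy, in the gas phase, on geometries optimised at B3LYP-D3(BJ)/def2-SVP. 15.9 kcal/mol at B3LYP-D3(BJ)/def2-SVP, 14.8 kcal/mol at B3LYP-D3(BJ)/def2-TZVP: this step's barrier moves by -1.1 kcal/mol between the two. In its class, 120 steps computed alike, the same change comes to -0.8 kcal/mol in the median and to between -1.4 kcal/mol and -0.3 kcal/mol in eight of ten: this step lies inside that span. The barrier at B3LYP-D3(BJ)/def2-SVP with the class's median added came within 0.6 kcal/mol of the barrier at B3LYP-D3(BJ)/def2-TZVP in eight of ten or more of these steps: allow for as much on a next step of the class. For this step the sum is 15.1 kcal/mol and the barrier at B3LYP-D3(BJ)/def2-TZVP 14.8 kcal/mol: 0.3 kcal/mol apart, within the allowance; with nothing added the two barriers lie 1.1 kcal/mol apart; this step is itself among the 120 steps counted.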